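The reactant `Fc1ccccc1-[c:7]1ccc[c:9]([O:5][CH2:4][CH:2]=[CH2:10])[cH:1]1` carries an allyl chain on O5, and O5 stands on the ring carbon C9. The ring carbon C1 is a neighbour of C9 and bears a hydrogen. Its other ring neighbour, C7, bears the fluorophenyl group, so C1 lies between the two substituted ring positions. In the product `[CH2:4]=[CH:2][CH2:10][C@@H:1]1[C:9](=[O:5])C=CC=[C:7]1c1ccccc1F`, C1 holds a hydrogen and the allyl group, joined through its end carbon C10, while O5 has become a carbonyl oxygen on C9.

Read from these two drawings, C1-C10 forms and O5-C4 breaks in the same step. C9-O5 rises to a double bond, and so does C4-C2. C2-C10 drops to a single bond, C1-C9 drops to a single bond, and C7-C1 drops to a single bond. At the saddle point, six of the seven labelled atoms form a ring in a boat shape, and one changing bond lies outside that ring.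

The saddle point and the minima on both sides were optimised at B3LYP-D3(BJ)/def2-SVP in gas phase, and every other level named here is a single point on those geometries. How high is the barrier of this one step at each level? What reaction energy does each level give? How far does each level stand from the level of the geometry?

What follows is electronic energy at B3LYP-D3(BJ)/def2-SVP in the gas phase wherever nothing else is named, with each barrier counted from the reactant at its lowest located minimum. In the calculation, with the saddle point and the minima on both sides kept as optimised at B3LYP-D3(BJ)/def2-SVP, the barrier in electronic energy above the reactant at its lowest located minimum in the gas phase comes to 36.7 kcal/mol at B3LYP-D3(BJ)/def2-SVP, 34.6 kcal/mol at B3LYP-D3(BJ)/def2-TZVP, 43.9 kcal/mol at M06-2X/6-311+G(d,p), 45.7 kcal/mol at M06-2X/def2-TZVP, 40.6 kcal/mol at PBE0-D3(BJ)/def2-SVP and 43.9 kcal/mol at ωB97M-V/def2-TZVP.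

Now the reaction energies, in the same sequence of levels. The two optimised minima yield a reaction energy of 8.8 kcal/mol in electronic energy between the separate, relaxed molecules of the two sides at B3LYP-D3(BJ)/def2-SVP in the gas phase, and next to it stands a reaction energy of 8.3 kcal/mol in electronic energy between the separate, relaxed molecules of the two sides at B3LYP-D3(BJ)/def2-TZVP//B3LYP-D3(BJ)/def2-SVP in the gas phase. Next in line come a reaction energy of 9.5 kcal/mol in electronic energy between the separate, relaxed molecules of the two sides at M06-2X/6-311+G(d,p)//B3LYP-D3(BJ)/def2-SVP in the gas phase and a reaction energy of 11.7 kcal/mol in electronic energy between the separate, relaxed molecules of the two sides at M06-2X/def2-TZVP//B3LYP-D3(BJ)/def2-SVP in the gas phase. The sequence closes with a reaction energy of 8.8 kcal/mol in electronic energy between the separate, relaxed molecules of the two sides at PBE0-D3(BJ)/def2-SVP//B3LYP-D3(BJ)/def2-SVP in the gas phase and a reaction energy of 8.2 kcal/mol in electronic energy between the separate, relaxed molecules of the two sides at ωB97M-V/def2-TZVP//B3LYP-D3(BJ)/def2-SVP in the gas phase.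

That leaves the barrier shifts, again in this sequence. The basis set is the one thing changed in the opening comparison. Set against B3LYP-D3(BJ)/def2-SVP, B3LYP-D3(BJ)/def2-TZVP//B3LYP-D3(BJ)/def2-SVP lowers the barrier, counted from the reactant at its lowest located minimum, by 2.1 kcal/mol, both in electronic energy in the gas phase. The next two comparisons change both functional and basis set, and they differ from each other in basis set. Set against B3LYP-D3(BJ)/def2-SVP, M06-2X/6-311+G(d,p)//B3LYP-D3(BJ)/def2-SVP raises the barrier, counted from the reactant at its lowest located minimum, by 7.2 kcal/mol, both in electronic energy in the gas phase. Set against B3LYP-D3(BJ)/def2-SVP, M06-2X/def2-TZVP//B3LYP-D3(BJ)/def2-SVP raises the barrier, counted from the reactant at its lowest located minimum, by 9.0 kcal/mol, both in electronic energy in the gas phase. The basis set stays as it was in the comparison after these, and the functional changes. Set against B3LYP-D3(BJ)/def2-SVP, PBE0-D3(BJ)/def2-SVP//B3LYP-D3(BJ)/def2-SVP raises the barrier, counted from the reactant at its lowest located minimum, by 3.9 kcal/mol, both in electronic energy in the gas phase. Functional and basis set both differ in the closing comparison. Set against B3LYP-D3(BJ)/def2-SVP, ωB97M-V/def2-TZVP//B3LYP-D3(BJ)/def2-SVP raises the barrier, counted from the reactant at its lowest located minimum, by 7.2 kcal/mol, both in electronic energy in the gas phase.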